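The ring of `C[C:2]1=[CH:7][S:4][C@H:8]1C(=O)C(F)(F)F` has four atoms. A methyl group sits on C2, and C8 carries a hydrogen and a carbonyl group that bears a trifluoromethyl group. S4 links C8 to C7, and C7 is joined to C2 by the one double bond of the ring. The step as drawn is `C[C:2]1=[CH:7][S:4][C@H:8]1C(=O)C(F)(F)F>>C/[C:2]([CH:7]=[S:4])=[CH:8]\C(=O)C(F)(F)F`. The step drawn here, read from left to right, is a four-electron ring opening of a 2H-thiete.

In the drawing, one bond breaks, S4-C8, and no new bond between separate atoms appears. S4-C7 rises to a double bond, C2-C8 rises to a double bond, and C7-C2 drops to a single bond. These changes raise several questions. How long is the breaking bond at the transition state? How far have the four bonds moved there? Which end of the breaking bond takes up electrons? Where between reactant and product does the structure lie, how high is the climb, and where does the step end?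

For what follows, bond orders are Wiberg bond orders in the IAO basis and charges are IAO charges, at B3LYP-D3(BJ)/def2-SVP. The optimised structures of the breaking bond have an S4-C8 distance of 1.89 Å at the reactant end of the path and an S4-C8 distance of 2.44 Å at the transition state. In electronic terms the same bond has an S4-C8 bond order of 0.56, and S4-C8 has covered 46% of the way to its product bond order. The three remaining bonds show an S4-C7 bond order of 1.38, a C2-C8 bond order of 1.25 and a C7-C2 bond order of 1.54.

Now the two ends of the breaking bond. For the sulfur end, the calculation has S4 with a charge of 0.14 e at the reactant end of the path and S4 with a charge of 0.03 e at the transition state. For the carbon end, the path has C8 with a charge of -0.21 e at the reactant end of the path and C8 with a charge of -0.13 e at the transition state.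

The carbonyl group on C8 can turn about its bond to that atom, so its shape at the saddle point is also open. The shape is s-cis: the oxygen of this group lies on the same side of its bond to C8 as the forming double bond C2-C8. As for the position on the path, the transition state is central, and the path has a single stage.

Energies come next, and unless something else is named, an energy here is a free energy (harmonic, 1 M) at B3LYP-D3(BJ)/def2-TZVP on geometries from B3LYP-D3(BJ)/def2-SVP in the gas phase and a barrier is counted from the reactant at its lowest located minimum. The calculation gives a barrier that comes to 23.0 kcal/mol above the reactant at its lowest located minimum, in free energy (harmonic, 1 M) at B3LYP-D3(BJ)/def2-TZVP//B3LYP-D3(BJ)/def2-SVP in the gas phase. With `C/C(C=S)=C\C(=O)C(F)(F)F` as the end point, the step has a reaction energy of -10.2 kcal/mol between the reactant and the product, each at its lowest located minimum, in free energy (harmonic, 1 M) at B3LYP-D3(BJ)/def2-TZVP//B3LYP-D3(BJ)/def2-SVP in the gas phase. On the same geometries the more reliable ωB97M-V/def2-TZVP puts this step's barrier 7.1 kcal/mol higher than B3LYP-D3(BJ)/def2-TZVP does. ωB97M-V/def2-TZVP also gives this step a reaction energy of -3.9 kcal/mol in free energy.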